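In `[N-:4]=[N+:3]=[O:8].c1cc(C[C:6]#[CH:1])co1>>c1cc(C[c:6]2[n:4][n:3][o:8][cH:1]2)co1`, the bonds to be made are O8-C1 and N4-C6. As drawn, from left to right, this step is a 1,3-dipolar cycloaddition of nitrous oxide to an alkyne. The left side holds two molecules. One is nitrous oxide, `[N-:4]=[N+:3]=[O:8]`, a chain of three atoms with N3 in the middle, joined by double bonds to N4 and to O8. The formal charges are drawn as a positive one on N3 and a negative one on N4. The other molecule, `[CH:1]#[C:6]Cc1ccoc1`, is a furan ring with a methylene group on it, and that methylene group carries a terminal alkyne. In the alkyne, C6 is the carbon bonded to the methylene group, and C1 is the carbon that bears a hydrogen. The oxygen end of the chain, O8, meets the hydrogen-bearing C1, and the nitrogen end, N4, meets C6. On the breaking side, no two bonded atoms part company: O8-N3 drops to a single bond, and C1-C6, a triple bond on the left, is a ring bond on the right. The right side is one molecule, `c1cc(C[c:6]2[cH:1][o:8][n:3][n:4]2)co1`, with a new five-membered ring joined through the methylene group to the furan ring. That new ring runs O8, C1, C6, N4, N3 and back to O8. The formal charges of nitrous oxide are gone on this side. A reaction energy is the difference between the separate, relaxed molecules of the two sides; the two levels differ in how the energy is computed, not in the structures: the geometries are those of B3LYP-D3(BJ)/def2-SVP; all energies are electronic energies in the gas phase. From M06-2X/def2-TZVP to ωB97M-V/def2-TZVP this step's reaction energy goes from -43.6 kcal/mol to -46.6 kcal/mol, a shift of -3.0 kcal/mol. In this class, with 119 steps counted, shifts run from -3.9 kcal/mol to -3.0 kcal/mol in eight cases of ten, with a median of -3.3 kcal/mol; this step is among those counted and lies at the upper end of that span. For a further step of this class, the estimate of the reaction energy at ωB97M-V/def2-TZVP is the value at M06-2X/def2-TZVP less 3.3 kcal/mol, allowing 0.6 kcal/mol (how far that span reaches from its median); such a margin covers the move from one level to the other and says nothing of the error left at the second. This step by the rule: -43.6 kcal/mol less 3.3 kcal/mol comes to -46.9 kcal/mol, where ωB97M-V/def2-TZVP gives -46.6 kcal/mol, 0.3 kcal/mol away, inside the margin; if the 3.3 kcal/mol is left out, the gap comes to 3.0 kcal/mol.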